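Read the groups around the reacting atoms straight off the drawing: `C[N:3](N)/C(N)=[C:6](/N)[CH2:7]C>>C[N@+:3](N)(/C(N)=[C-:6]/N)[CH2:7]C`. In this step, as in every member of its class, a carbon-nitrogen bond forms and a carbon-carbon bond breaks; the members are steps that start from one molecule, all from two public data sets and recomputed here. Of a structure only the changing bonds, and which of them have an atom in common, decide on membership; 10 non-hydrogen atoms is the largest member's size.

What is the starting molecule? It is a neutral molecule built round a carbon-carbon double bond. One end of that double bond is C6, which carries an amino group and an ethyl group. C7 is the methylene end of that ethyl group, with a methyl group as its other carbon neighbour. The other end of the double bond is an unlabelled carbon, which has an amino group of its own and is bonded to N3. And N3? Besides that unlabelled carbon it carries a methyl group and an amino group, three bonds in all, with no formal charge. Where do you look for the change? C6 and N3 are both bonded to the unlabelled carbon, and C7 stands on C6. Now trace the drawing from left to right: C7-C6 breaks and C7-N3 forms. What is new in the product? N3 bears the ethyl group as its fourth substituent and a formal positive charge. C6 bears only its amino group and the double bond, with a formal negative charge. Both charges stand in one neutral molecule.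

In this class one molecule passes through the saddle point; its barriers here are measured from the minimum at the reactant end of the path, at B3LYP-D3(BJ)/def2-SVP, on that level's own geometries and harmonic frequencies, the gas ideal at 1 atm, 298.15 K. A Gibbs free energy of activation adds to the electronic barrier the changes in zero-point energy, thermal enthalpy and, times minus the temperature, entropy. The electronic barrier of this step, 96.8 kcal/mol, becomes 94.2 kcal/mol in free energy: the correction amounts to -2.6 kcal/mol. 250 steps of the class are counted: their median correction is -2.0 kcal/mol, and four of five run from -3.3 kcal/mol to -1.3 kcal/mol; this step's correction lies inside that range. The rule to carry over: electronic barrier less 2.0 kcal/mol gives the barrier in free energy, within 1.3 kcal/mol for at least four in five counted steps. Here: 96.8 kcal/mol less 2.0 kcal/mol leaves 94.8 kcal/mol, against 94.2 kcal/mol computed: 0.6 kcal/mol apart, inside the margin.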